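Which bonds change in the step `CO[B:2](OC)[CH2:1][CH:7]=[CH2:4].FC(F)[CH:8]=[O:3]>>CO[B:2](OC)[O:3][C@@H:8](C(F)F)[CH2:4][CH:7]=[CH2:1]`, and what stands at its reacting atoms on each side?

The step drawn here, read from left to right, is an allylboration of an aldehyde.

The bonds to be made are C4-C8 and B2-O3, and the bond to be broken is C1-B2. C4-C7 drops to a single bond, C7-C1 rises to a double bond, and O3-C8 drops to a single bond. Two molecules stand on the left. The boron compound is dimethyl allylboronate: B2 carries two methoxy groups and a three-carbon chain, bound through the methylene carbon C1. C1 is bonded to C7, and C7 is double-bonded to the terminal carbon C4. The other molecule is difluoroacetaldehyde: C8 carries one hydrogen and a difluoromethyl group and is double-bonded to O3. One molecule stands on the right, a borate ester. B2 there carries three oxygens: the two of the methoxy groups and O3. O3 links B2 to C8. C8 bears four different partners, namely hydrogen, O3, the difluoromethyl carbon and C4, and it is drawn with one configuration. C4 is a methylene carbon between C8 and C7, and C1 is the terminal carbon of the double bond to C7.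

The geometries come from B3LYP-D3(BJ)/def2-SVP and stay the same at both levels; by reaction energy is meant the difference between the separate, relaxed molecules of the two sides; the energies are electronic, in the gas phase. This step's reaction energy reads -54.8 kcal/mol at M06-2X/def2-TZVP and -51.8 kcal/mol at ωB97M-V/def2-TZVP; that is a shift of +3.0 kcal/mol. Among the 98 steps counted for this class, the shift has its median at +2.6 kcal/mol; +2.1 kcal/mol to +3.1 kcal/mol holds eight of ten; this step is among those counted and lies inside that span. Given a further step of the class, the estimate of the reaction energy at ωB97M-V/def2-TZVP is the value at M06-2X/def2-TZVP plus 2.6 kcal/mol, with a margin of 0.5 kcal/mol, as far as that span reaches from the median; such a margin covers the move from one level to the other and says nothing of the error left at the second. Applied to this step, the rule turns -54.8 kcal/mol into -52.2 kcal/mol (plus 2.6 kcal/mol); the calculation at ωB97M-V/def2-TZVP has -51.8 kcal/mol, a gap of 0.4 kcal/mol, inside the margin.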